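What does the step `CO[C:7]1=[C:2](C=O)[CH2:8][S:1](=O)(=O)[CH2:9]1>>CO[C:7]([C:2](C=O)=[CH2:8])=[CH2:9].O=[S:1]=O` cost, and what does its transition state look like?

The first thing a forecaster would notice is the pair of groups on the ring's double bond, and it would expect them to work as a push-pull pattern. Before we follow that thought, let us read the drawing together. The reactant is a five-membered ring of one sulfur and four carbons, and the sulfur carries two oxygens. C7 bears the methoxy group and C2 bears the formyl group, and these two carbons share the ring's double bond. C8 stands between C2 and S1, while C9 stands between C7 and S1. As drawn, from left to right, this step is a cheletropic loss of sulfur dioxide from a 3-sulfolene to a diene. Compare the two sides of the arrow: C8-S1 and C9-S1 break, C8-C2 and C7-C9 each rise to a double bond, and C2-C7 drops to a single bond.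

Now we return to the forecast. The forecaster reasoned that both groups would stabilise the product diene by cross-conjugation with the new double bonds. It expected the transition state to develop part of that conjugation already, so the barrier should come out somewhat under that of a bare ring. Then come the two breaking bonds. The forecaster argued that they need not break in step. It reasoned that the methoxy group on C7 would push density toward C9 and loosen C9-S1 sooner. The formyl group should draw density away from the incipient double bond at C8, and that side should lag a little. The forecaster concluded that C9-S1 would be stretched farther than C8-S1 at the transition state. It judged that both stretched bonds and a partly formed new pi system would place the transition state roughly midway along the path.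

Now let the calculation speak, one bond at a time. Take the bond on the formyl side. The path opens with C8-S1 at 1.83 Å at the reactant end of the path and arrives at C8-S1 at 2.42 Å at the transition state. The forecast of 2.30 Å for C8-S1 came out 0.12 Å too short, which counts as a hit. On the methoxy side the optimised structure has C9-S1 at 1.85 Å at the reactant end of the path and C9-S1 at 2.17 Å at the transition state. The forecast of 2.50 Å for C9-S1 came out 0.33 Å too long. Set side by side, C8-S1 at the transition state, 2.42 Å, is longer than C9-S1, 2.17 Å. The forecast that C9-S1 would be stretched farther than C8-S1 does not hold.

The saddle point itself carries a single imaginary frequency of 299i cm-1. C8-S1 makes up 55% of the stretching of the two breaking bonds in the imaginary mode, and C9-S1 makes up 45% of the stretching of the two breaking bonds in the imaginary mode. The path runs in one stage.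

We need one more measure. By bond order is meant the Wiberg bond order in the IAO basis, by charge the IAO charge, at B3LYP-D3(BJ)/def2-SVP. With that measure the transition state has a C8-S1 bond order of 0.30 at the transition state and a C9-S1 bond order of 0.43. The bonds of the carbon frame stand at a C8-C2 bond order of 1.39, a C7-C9 bond order of 1.27 and a C2-C7 bond order of 1.31. In terms of progress, C8-S1 has made 61% of its change in bond order, and C9-S1 has made 45% of its change in bond order. The two breaking bonds have made 53% of their change in bond order on average. Sulfur goes from a charge of 1.93 e on S1 at the reactant end of the path to a charge of 1.53 e on S1 at the transition state. Turning to where the saddle point stands along the path, the blind forecast that the transition state would be central holds: the transition state is central.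

That leaves the cost of the step. What follows is free energy (low modes after Grimme, 1 atm) at PBE0-D3(BJ)/def2-SVP on geometries from B3LYP-D3(BJ)/def2-SVP in the gas phase wherever nothing else is named, with each barrier counted from the minimum at the reactant end of the path. Across the step as a whole, the calculation has a 9.3 kcal/mol reaction energy in free energy (low modes after Grimme, 1 atm) between the minima at the two ends of the path at PBE0-D3(BJ)/def2-SVP//B3LYP-D3(BJ)/def2-SVP in the gas phase. And how high is the pass? With the saddle point and the minima on both sides kept as optimised at B3LYP-D3(BJ)/def2-SVP, the barrier in free energy (low modes after Grimme, 1 atm) above the minimum at the reactant end of the path in the gas phase comes to 17.7 kcal/mol at B3LYP-D3(BJ)/def2-SVP, 20.5 kcal/mol at B3LYP/6-31G(d), 27.1 kcal/mol at M06-2X/6-31G(d), 27.0 kcal/mol at ωB97X-D/6-311+G(d,p) and 25.0 kcal/mol at PBE0-D3(BJ)/def2-SVP. The blind forecast of 28.0 kcal/mol for the barrier in free energy (low modes after Grimme, 1 atm) above the minimum at the reactant end of the path at PBE0-D3(BJ)/def2-SVP//B3LYP-D3(BJ)/def2-SVP in the gas phase came out 3.0 kcal/mol too high.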